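`CC[N+:9](=[CH2:1])[O-:6].Clc1ccc([C:2]#[CH:3])cc1`

The question is how high the barrier of this step is, and how its number depends on the starting point of the count and on the level of theory. The nitrone carbon C1 is a methylene end bonded to N9, which also carries an ethyl group and the oxygen O6. N9 bears the formal positive charge and O6 the formal negative charge. In the alkyne, C2 carries the chlorophenyl ring and C3 carries a hydrogen. The reaction as drawn is `CC[N+:9](=[CH2:1])[O-:6].Clc1ccc([C:2]#[CH:3])cc1>>CC[N:9]1[CH2:1][C:2](c2ccc(Cl)cc2)=[CH:3][O:6]1`. C1-C2 and O6-C3 are the two new bonds, C1-N9 drops to a single bond, and the product holds a five-membered ring. As drawn, from left to right, this step is a 1,3-dipolar cycloaddition of a nitrone to an alkyne.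

From these structures one would expect the alkyne to react less readily than an alkene, because its linear unit would have to bend. The forecaster reasoned that the aryl ring on C2 would raise the barrier against an unsubstituted alkyne. The forecaster reasoned that the step would be strongly downhill, because a triple bond would be consumed. It expected a further gain from a ring double bond conjugated with the aryl group and, it mistakenly thought, the nitrogen lone pair; the lone pair next to that bond is in fact the oxygen's.

For the numbers that follow, energies are given in electronic energy at ωB97M-V/def2-TZVP//B3LYP-D3(BJ)/def2-SVP in the gas phase and a barrier is counted from the separated molecules, unless something else is named. The calculation finds a 14.1 kcal/mol barrier in electronic energy above the separated molecules at ωB97M-V/def2-TZVP//B3LYP-D3(BJ)/def2-SVP in the gas phase for the saddle point of this step. The blind forecast of 16.0 kcal/mol for the barrier in electronic energy above the separated molecules at ωB97M-V/def2-TZVP//B3LYP-D3(BJ)/def2-SVP in the gas phase came out 1.9 kcal/mol too high, which counts as a hit.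

The separated molecules are one starting point, and the complex of the two partners is another. From the complex at the reactant end of the path, the saddle point lies at an 18.7 kcal/mol barrier in electronic energy above the complex of the two partners at ωB97M-V/def2-TZVP//B3LYP-D3(BJ)/def2-SVP in the gas phase. The gap between the two zeros is a quantity of its own. Counted from the complex of the two partners the barrier in electronic energy at B3LYP-D3(BJ)/def2-SVP in the gas phase is 6.1 kcal/mol higher than counted from the separated molecules. One caution: in a basis of this size each partner borrows the other's basis functions once the two are close, which lowers the complex and the transition state by a few kcal/mol against the separated molecules (basis-set superposition).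

Next comes the level of theory, with the geometries kept as they are. The barrier in electronic energy above the separated molecules in the gas phase, always with the saddle point and the minima on both sides as optimised at B3LYP-D3(BJ)/def2-SVP, comes to 9.4 kcal/mol at B3LYP-D3(BJ)/def2-SVP, 13.9 kcal/mol at B3LYP-D3(BJ)/def2-TZVP, 15.8 kcal/mol at ωB97X-D/def2-TZVP and 14.1 kcal/mol at ωB97M-V/def2-TZVP. Each shift can also be stated alone. Set against B3LYP-D3(BJ)/def2-SVP, B3LYP-D3(BJ)/def2-TZVP//B3LYP-D3(BJ)/def2-SVP raises the barrier, counted from the separated molecules, by 4.5 kcal/mol; both barriers are in electronic energy in the gas phase. Likewise, set against B3LYP-D3(BJ)/def2-SVP, ωB97X-D/def2-TZVP//B3LYP-D3(BJ)/def2-SVP raises the barrier, counted from the separated molecules, by 6.4 kcal/mol; both barriers are in electronic energy in the gas phase.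

What remains is where the step leads. The step has a reaction energy of -44.6 kcal/mol in electronic energy between the minima at the two ends of the path at ωB97M-V/def2-TZVP//B3LYP-D3(BJ)/def2-SVP in the gas phase. The same path has a reaction energy of -44.0 kcal/mol in electronic energy between the minima at the two ends of the path at B3LYP-D3(BJ)/def2-SVP in the gas phase. Its two sides have a reaction energy of -49.2 kcal/mol in electronic energy between the separate, relaxed molecules of the two sides at ωB97M-V/def2-TZVP//B3LYP-D3(BJ)/def2-SVP in the gas phase. The blind forecast of -40.0 kcal/mol for the reaction energy in electronic energy between the separate, relaxed molecules of the two sides at ωB97M-V/def2-TZVP//B3LYP-D3(BJ)/def2-SVP in the gas phase came out 9.2 kcal/mol too high.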